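`O=[C:9]([N:5]=[N+:3]=[N-:2])[C:4]1(C2OCCO2)CCC1>>[N:2]#[N:3].O=[C:9]=[N:5][C:4]1(C2OCCO2)CCC1`

`N#Cc1ccc([C:4]2([C:9](=O)[N:5]=[N+:3]=[N-:2])CCC2)cc1>>N#Cc1ccc([C:4]2([N:5]=[C:9]=O)CCC2)cc1.[N:3]#[N:2]`

One class holds both reactions shown: taken from left to right as drawn, either one is a Curtius rearrangement.

Same in the 1,3-dioxolan-2-yl member and the 4-cyanophenyl member: the left-hand side is one molecule, built on a four-membered carbon ring. One ring carbon, C4, carries the carbonyl carbon C9, and C9 carries the azide chain N5, N3, N2, drawn with a positive formal charge on N3 and a negative one on N2. The right-hand side is two molecules: dinitrogen, made of N3 and N2, and an isocyanate, with N5 on C4 and C9 on N5.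

Bond changes, the same for both members. New on the right-hand side: C4-N5 forms. Gone from the left-hand side: C4-C9 breaks and N5-N3 breaks. C9-N5 rises to a double bond. N3-N2 is drawn double on the left-hand side and triple on the right-hand side.

The one group changed between the members is the other substituent on C4. It sits directly on that atom on both sides, which puts it on an atom whose bonds change, two bonds from C9 on the left-hand side and two bonds from N5 on the right-hand side. In the 1,3-dioxolan-2-yl member, the group is a dioxolane ring bound through the carbon between its two oxygens. In the 4-cyanophenyl member, it is a benzene ring bound through one ring carbon, with the cyano group at the para position.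

Right-hand side less left-hand side, taken between the separate, relaxed molecules of the two sides: that is either member's reaction energy; reaction energies are ranked with their signs, the more negative being the lower, and not ranked at 1.0 kcal/mol or less apart; structures are not part of the comparison: reactants and products are those of B3LYP-D3(BJ)/def2-SVP, and so are the harmonic frequencies; neither the level nor the medium changes: each number is a reaction energy at B3LYP-D3(BJ)/def2-SVP in the gas phase; in the free energies the temperature is 298.15 K and each molecule is an ideal gas at 1 atm; both reactions split one molecule into two; the entropy gained with the new free motion enters only the free energy, with a minus sign.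

The 1,3-dioxolan-2-yl member has a reaction energy of -48.7 kcal/mol in electronic energy, the 4-cyanophenyl member one of -43.1 kcal/mol, so that the 1,3-dioxolan-2-yl member lies 5.6 kcal/mol lower.

The 1,3-dioxolan-2-yl member's reaction energy in free energy amounts to -61.1 kcal/mol, the 4-cyanophenyl member's to -56.7 kcal/mol, so that the 1,3-dioxolan-2-yl member lies 4.4 kcal/mol lower.

On paper, the 4-cyanophenyl member's reaction forwards and the 1,3-dioxolan-2-yl member's backwards add up to an exchange, whose energy is the 4-cyanophenyl member's reaction energy less the 1,3-dioxolan-2-yl member's.

On going from electronic energy to free energy the reaction energy of the 1,3-dioxolan-2-yl member shifts by -12.4 kcal/mol, the one of the 4-cyanophenyl member by -13.6 kcal/mol; with its sign, the difference is +5.6 kcal/mol before and +4.4 kcal/mol after the change, 1.2 kcal/mol apart.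

In this class, where 297 pairs of 203 reactions are counted, a pair's difference changes by a median of 0.4 kcal/mol, against 12.7 kcal/mol for a reaction energy alone, both as sizes; in eight pairs out of ten the change is 0.8 kcal/mol or less; for the 148 pairs that can be ranked in electronic energy, the ranking in free energy is the same in 126, reversed in none and too close to call in 22; this pair was itself counted.

On a further pair from this class, the difference in electronic energy serves as the estimate in free energy, to within 0.8 kcal/mol eight times out of ten; of the 148 ranked pairs the ranking survives in 126; the 0.4 kcal/mol of a difference compares with 12.7 kcal/mol for a reaction energy on its own: at least double; whether the harmonic treatment is right in itself, these counts do not say.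

Carried over unchanged, this pair's difference would be off by 1.2 kcal/mol, outside the 0.8 kcal/mol allowed; the 1,3-dioxolan-2-yl member stays the lower member, in electronic energy and in free energy.

How often such an estimate holds was counted on some computed cases of the class; for further cases it may hold less often.

On the same geometries the more reliable ωB97M-V/def2-TZVP gives electronic reaction energies of -58.1 kcal/mol for the 1,3-dioxolan-2-yl member and -52.9 kcal/mol for the 4-cyanophenyl member.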